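`[BH3-:9][NH3+:4].CC[N:1]=[C:8](C)C`

Which bonds change in the step below, and how does its barrier stand among those of its class?

An ethyl group sits on N1 and two methyl groups sit on C8 in the step as drawn: `[BH3-:9][NH3+:4].CC[N:1]=[C:8](C)C>>[BH2:9][NH2:4].CC[NH:1][CH:8](C)C`. The step drawn here, read from left to right, is a transfer of two hydrogens from an amine borane to an imine.

The amine borane on the left has a core of two atoms, B9 joined to N4, and each of these atoms carries three hydrogens. As drawn, boron has a formal negative charge and nitrogen a formal positive charge. Of the three hydrogens on N4, H4 is the one that moves; of the three on B9, H9 is the one that moves. The other four hydrogens stay where they are, two on each atom. The imine on the right holds a double bond between C8 and N1. C8 carries two methyl groups and N1 carries the ethyl group, so neither reacting atom of the imine bears a hydrogen as drawn. No ring is drawn in either molecule.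

H4-N4 breaks and H4-N1 forms, which carries H4 from the nitrogen of the amine borane to the nitrogen of the imine. B9-H9 breaks and H9-C8 forms, which carries H9 from boron to the carbon of the imine. C8-N1 drops to a single bond. What is new in the products is an amine in which N1 bears the former H4 beside the ethyl group and C8 bears the former H9 beside its two methyl groups; in the other product, B9 and N4 each bear two hydrogens and the drawing shows no formal charge on either.

Barriers from the separated molecules, in electronic energy, in the gas phase, on geometries optimised at B3LYP-D3(BJ)/def2-SVP. This step's barrier is 10.6 kcal/mol at B3LYP/def2-SVP and 3.6 kcal/mol at B3LYP-D3(BJ)/def2-SVP: it moves by -7.0 kcal/mol. Its class, 53 steps computed alike, has a median of -7.4 kcal/mol for that change, with eight of ten from -8.0 kcal/mol to -6.4 kcal/mol: this step lies inside that span. The barrier at B3LYP/def2-SVP with the class's median added came within 1.0 kcal/mol of the barrier at B3LYP-D3(BJ)/def2-SVP in eight of ten or more of these steps: allow for as much on a next step of the class. For this step too the sum came within the allowance: 3.2 kcal/mol, 0.4 kcal/mol from its barrier at B3LYP-D3(BJ)/def2-SVP; with nothing added the two barriers lie 7.0 kcal/mol apart; this step is one of the 53 steps counted. With the geometries unchanged, a better level, ωB97M-V/def2-TZVP, gives this step a barrier of 11.0 kcal/mol.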